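A methoxy group stands directly on one end of the reacting carbon-carbon double bond, and a tert-butoxymethyl group stands on the carbon of the reacting carbonyl group, in the reaction as drawn: `CO[CH:7]=[C:6]=O.CC(C)(C)OC[CH:1]=[O:3]>>CO[C@@H:7]1[C:6](=O)[O:3][C@H:1]1COC(C)(C)C`. The step drawn here, read from left to right, is a [2+2] cycloaddition of a ketene with a carbonyl compound to a beta-lactone. One molecule, `CO[CH:7]=[C:6]=O`, is methoxyketene. Its C7 bears the methoxy oxygen and one hydrogen and is joined by a double bond to C6. C6 carries neither hydrogen nor a carbon substituent: besides C7, its one partner is the terminal oxygen, held by a second double bond. The other molecule, `CC(C)(C)OC[CH:1]=[O:3]`, is tert-butoxyacetaldehyde. Its carbonyl carbon C1 bears one hydrogen and a methylene group, and that methylene carries the oxygen of a tert-butyl ether. The ether oxygen stands two bonds from C1, the quaternary carbon of the tert-butyl group three. O3 is the carbonyl oxygen, joined by a double bond to C1 and to nothing else. Neither reactant holds a stereocentre as drawn. Two bonds form: C7-C1 joins the methoxy-bearing carbon to the aldehyde carbon, and C6-O3 joins the other ketene carbon to the aldehyde oxygen. C7-C6 drops to a single bond, and C1-O3 drops to a single bond. Every atom of both reactants stays in the product, `CO[C@@H:7]1[C:6](=O)[O:3][C@H:1]1COC(C)(C)C`. What is new in it is a four-membered ring of C7, C6, O3 and C1, in which C6 bears the remaining carbonyl oxygen, C7 the methoxy group and C1 the tert-butoxymethyl group, with C7 and C1 drawn as defined stereocentres. On geometries from B3LYP-D3(BJ)/def2-SVP throughout: electronic energies in the gas phase, with barriers from the separated molecules. From B3LYP/def2-SVP to B3LYP-D3(BJ)/def2-SVP this step's barrier goes from 13.2 kcal/mol to 7.5 kcal/mol: by -5.7 kcal/mol. The 357 steps of its class computed alike show -5.8 kcal/mol in the median for that change, eight of ten between -7.6 kcal/mol and -4.4 kcal/mol: this step lies inside that span. The barrier at B3LYP/def2-SVP with the class's median added came within 1.8 kcal/mol of the barrier at B3LYP-D3(BJ)/def2-SVP in eight of ten or more of these steps: allow for as much on a next step of the class. Tried on this step: 7.4 kcal/mol expected, 7.5 kcal/mol found at B3LYP-D3(BJ)/def2-SVP: off by 0.1 kcal/mol, inside the allowance.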